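Take the bonds to be made and broken, atom by atom, from the reaction as drawn: `C[C:6](=[O:8])[C:1](C(F)F)=[C:7]=[O:10].CS(=O)(=O)/[N:3]=[CH:9]/C>>CS(=O)(=O)[N:3]1[C:7](=[O:10])[C:1](C(F)F)=[C:6](C)[O:8][C@@H:9]1C`. The step drawn here, read from left to right, is a [4+2] cycloaddition of an alpha-oxoketene with an imine to a 2,3-dihydro-1,3-oxazin-4-one. Two bonds are new on the product side: O8-C9 and C7-N3. No pair of atoms bonded on the left stands unbonded on the right, and no atom leaves its partner. The ketene partner has a chain of O10, C7 and C1, with C7 doubly bonded to both neighbours. C1 carries a difluoromethyl group and an acetyl group, whose carbonyl carbon is C6, with O8 as its oxygen and a methyl group as its other substituent. The imine partner has a double bond between N3 and C9. N3 carries a methanesulfonyl group, and C9 carries a methyl group and one hydrogen. The right side is a single molecule with one six-membered ring, made up of N3, C7, C1, C6, O8 and C9. C9-N3 drops to a single bond. C1-C7 drops to a single bond. O8-C6 drops to a single bond. C6-C1 rises to a double bond. In the product, C7 is a carbonyl carbon bonded to C1 and N3, and O8 is a ring oxygen bonded to C6 and C9. C9 is the one stereocentre of the product, drawn with a single configuration.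

Both levels are run on one set of geometries, from B3LYP-D3(BJ)/def2-SVP; a reaction energy is the difference between the separate, relaxed molecules of the two sides; all energies are electronic energies in the gas phase. From B3LYP-D3(BJ)/def2-SVP to ωB97M-V/def2-TZVP this step's reaction energy goes from -41.9 kcal/mol to -36.0 kcal/mol; the shift is +5.9 kcal/mol. In this class, with 40 steps counted, the median shift is +5.5 kcal/mol, with eight of ten between +2.3 kcal/mol and +6.3 kcal/mol; this step is among those counted and lies inside that span. As to a further step of the class, add 5.5 kcal/mol to the value at B3LYP-D3(BJ)/def2-SVP, and the result estimates its reaction energy at ωB97M-V/def2-TZVP, allowing 3.2 kcal/mol, as far as that span reaches from the median; what the margin covers is the shift's spread among the counted steps, not the error of either level. This step by the rule: -41.9 kcal/mol plus 5.5 kcal/mol comes to -36.4 kcal/mol; the calculation at ωB97M-V/def2-TZVP has -36.0 kcal/mol, a gap of 0.4 kcal/mol, inside the margin.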